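The forecaster saw the structures, the bonds that change, the level, the medium and what was asked, and it saw no number of the calculation. The step as drawn is `C=[CH:9][C:8](=C)C.C[NH:3]C>>C=[C:8](C)[N:3](C)C.C=[CH2:9]`. Partner A is `C[NH:3]C`, which bears H3 and N3, and partner B is `C=[CH:9][C:8](=C)C`, which bears C8 and C9. Two bonds form, H3-C9 and N3-C8, and two break, N3-H3 and C8-C9. C8 carries a methyl group and a methylene end, C9 carries a methylene end, and C8-C9 is the single bond between the two carbon-carbon double bonds. At the transition state N3, H3, C9 and C8 form a ring of four atoms.

The forecaster reasoned that an exchange around four centers between closed-shell neutral molecules should carry an intrinsic cost. It reasoned that orbitals would overlap poorly around so small a ring. The forecaster argued that the hydrogen would have to be squeezed between two heavy atoms while the heavy-atom bond stretched toward rupture. The forecaster judged that the methyl group on C8 and the lone pair on N3 would give only some assistance. Conjugation across the diene was thought to strengthen C8-C9, and its loss would cost energy on the way up. The forecaster inferred its figure for the barrier from these costs. For the geometry, the forecaster expected roughly even progress around the ring. The hydrogen should stand about midway between N3 and C9. N3 should stay at a distance from C8 because the forecaster thought the carbon-nitrogen bond would trail the hydrogen transfer. With every bond change partly advanced, the transition state should be central.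

Energies are given in electronic energy at ωB97M-V/def2-TZVP//B3LYP-D3(BJ)/def2-SVP in the gas phase, unless something else is named, and a barrier is counted from the separated molecules. The saddle point of the step has a single imaginary frequency of 487i cm-1. Of the stretching of the four forming and breaking bonds in the imaginary mode, H3-C9 makes up 75%. What does the climb cost each partner? For the first partner the calculation assigns 4.8 kcal/mol of electronic energy to distort partner A into its transition-state shape at B3LYP-D3(BJ)/def2-SVP in the gas phase. The second partner takes 108.9 kcal/mol of electronic energy to distort partner B into its transition-state shape at B3LYP-D3(BJ)/def2-SVP in the gas phase. Between the two stands an electronic interaction energy of -35.1 kcal/mol between the two distorted partners at the transition state at B3LYP-D3(BJ)/def2-SVP in the gas phase. The 4.8 kcal/mol of electronic energy to distort partner A, the 108.9 kcal/mol of electronic energy to distort partner B and the electronic interaction energy of -35.1 kcal/mol between them add up to the barrier of 78.6 kcal/mol in electronic energy above the separated molecules at B3LYP-D3(BJ)/def2-SVP in the gas phase. The final figure for the step is a barrier of 81.1 kcal/mol in electronic energy above the separated molecules at ωB97M-V/def2-TZVP//B3LYP-D3(BJ)/def2-SVP in the gas phase. The blind forecast of 75.0 kcal/mol for the barrier in electronic energy above the separated molecules at ωB97M-V/def2-TZVP//B3LYP-D3(BJ)/def2-SVP in the gas phase lies 6.1 kcal/mol under the calculated value.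

Next comes the geometry of the ring. The optimised structure has H3-C9 measuring 1.94 Å at the transition state. The forecast of 1.40 Å for H3-C9 is 0.54 Å shorter than the calculated value. The other forming bond appears as N3-C8 measuring 1.53 Å. The forecast of 1.90 Å for N3-C8 is 0.37 Å longer than the calculated value. For the two breaking bonds the path opens with N3-H3 measuring 1.02 Å at the reactant end of the path and C8-C9 measuring 1.47 Å. Then come N3-H3 measuring 1.07 Å at the transition state and C8-C9 measuring 2.19 Å.

On the frontier orbitals, the gap from the HOMO of partner B to the LUMO of partner A at B3LYP-D3(BJ)/def2-SVP, 7.9 eV, is larger than the gap from the HOMO of partner A to the LUMO of partner B at B3LYP-D3(BJ)/def2-SVP, 5.0 eV. Charges are IAO charges and bond orders are Wiberg bond orders in the IAO basis, at B3LYP-D3(BJ)/def2-SVP. In the flow of charge, partner A has given up 0.56 e of charge at the transition state. The nitrogen opens with -0.38 e on N3 at the reactant end of the path, and next comes -0.07 e on N3 at the transition state. The carbon that receives the hydrogen opens with -0.12 e on C9 at the reactant end of the path, and next comes -0.45 e on C9 at the transition state.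

How far have the bonds come? The forming pair shows H3-C9 with a bond order of 0.12 and N3-C8 with a bond order of 0.87. The breaking pair shows N3-H3 with a bond order of 0.72 and C8-C9 with a bond order of 0.35. For the forming pair, H3-C9 has made 13% of its change in bond order, and N3-C8 has made 77% of its change in bond order. For the breaking pair, N3-H3 has made 22% of its change in bond order, and C8-C9 has made 68% of its change in bond order. Progress around the ring is less even than the forecaster expected. The forecast that the carbon-nitrogen bond would trail the hydrogen transfer does not hold: N3-C8 leads. On average the four forming and breaking bonds stand at 45% of their change in bond order. The blind forecast that the transition state would be central holds: the transition state is central.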